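`F/[CH:7]=[CH:2]/[CH:9]=[CH2:4].CC(C)[CH:1]=[O:5]>>CC(C)[C@H:1]1[C@@H:7](F)[CH:2]=[CH:9][CH2:4][O:5]1`

`F/[CH:7]=[CH:2]/[CH:9]=[CH2:4].C1CC1[CH:1]=[O:5]>>F[C@@H:7]1[CH:2]=[CH:9][CH2:4][O:5][C@@H:1]1C1CC1`

Read from left to right, both reactions drawn here are of one class: each is a hetero-Diels-Alder reaction of a diene with a heterodienophile.

One group separates the two structures: the substituent on the aldehyde carbon C1 is an isopropyl group in the isopropyl member and a cyclopropyl group in the cyclopropyl member. C1 carries one hydrogen and is doubly bonded to O5. The isopropyl group is joined to C1 through a carbon bearing two methyl groups; the cyclopropyl group is joined to it through a carbon of a three-membered ring. The other molecule is common to both members: a four-carbon diene, with the chain C7, C2, C9, C4 and double bonds at C7-C2 and C9-C4. A fluorine atom sits on its terminal carbon C7, and C4 is a methylene end. In both members two bonds form: C7-C1 joins the fluorinated end of the diene to the aldehyde carbon, and C4-O5 joins the methylene end to the aldehyde oxygen. No bond breaks outright as drawn. C7-C2, C9-C4 and C1-O5 each drop to a single bond, and C2-C9 rises to a double bond. The changed group stands directly on C1, an atom that gains a bond. Each product is a six-membered ring of five carbons and one oxygen, with fluorine on C7 and the isopropyl or cyclopropyl group on the neighbouring C1.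

Both levels are asked on one set of geometries, optimised at B3LYP-D3(BJ)/def2-SVP; for either member a barrier is the height above the separated molecules; the numbers compared are electronic energies in the gas phase; a gap is called only where it is larger than 1.0 kcal/mol. For the isopropyl member the barrier at B3LYP-D3(BJ)/def2-SVP is 22.1 kcal/mol, for the cyclopropyl member it is 24.2 kcal/mol; the gap is 2.1 kcal/mol, and the lower barrier is the isopropyl member's. At B3LYP-D3(BJ)/def2-TZVP, the isopropyl member has a barrier of 26.5 kcal/mol and the cyclopropyl member one of 28.2 kcal/mol: the isopropyl member has the lower one, by 1.7 kcal/mol. Between B3LYP-D3(BJ)/def2-SVP and B3LYP-D3(BJ)/def2-TZVP the two barriers move by +4.4 kcal/mol (the isopropyl member) and +4.0 kcal/mol (the cyclopropyl member); the gap between the two, counted as the cyclopropyl member's barrier less the isopropyl member's, changes from +2.1 kcal/mol to +1.7 kcal/mol, by 0.4 kcal/mol. Across 509 counted pairs of 516 reactions in this class, by size, the median move is 3.8 kcal/mol for a barrier and 0.3 kcal/mol for a gap, and eight gaps of ten move by 0.9 kcal/mol or less; where the gap is called at B3LYP-D3(BJ)/def2-SVP, in 357 pairs, the order holds at B3LYP-D3(BJ)/def2-TZVP in 334, turns in 1 and is too close to call in 22; this pair is among those counted. Where a further pair of the class comes in, the gap at B3LYP-D3(BJ)/def2-SVP stands for the gap at B3LYP-D3(BJ)/def2-TZVP, give or take 0.9 kcal/mol in eight cases of ten; the barriers themselves move at least twice as far: 3.8 kcal/mol in the median against 0.3 kcal/mol; how true either level is lies outside these numbers. The gap of this pair moves by 0.4 kcal/mol, which lies within the 0.9 kcal/mol of eight in ten; the pair's order holds: the isopropyl member has the lower barrier at B3LYP-D3(BJ)/def2-SVP and at B3LYP-D3(BJ)/def2-TZVP.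

How often such an estimate holds was counted on some computed cases of the class; for further cases it may hold less often.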